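`[CH:4]#[N+:9][CH2-:1].CO/[CH:2]=[CH:8]/C=O`

A methoxy group sits on C2 and a formyl group on C8, the two carbons of the alkene in `[CH:4]#[N+:9][CH2-:1].CO/[CH:2]=[CH:8]/C=O>>CO[C@@H:2]1[CH2:1][N:9]=[CH:4][C@H:8]1C=O`. As drawn, from left to right, this step is a 1,3-dipolar cycloaddition of a nitrile ylide to an alkene. The nitrile ylide `[CH:4]#[N+:9][CH2-:1]` is a chain of three heavy atoms: C4, a terminal carbon bearing one hydrogen, is triply bonded to N9, and N9 is singly bonded to C1, a methylene end. As drawn, N9 carries a positive formal charge and C1 a negative one. The alkene `CO/[CH:2]=[CH:8]/C=O` has one hydrogen on each of C2 and C8, and its methoxy and formyl groups stand trans across the double bond. The methoxy group is attached to C2 through its oxygen, and the formyl group to C8 through its carbon; both groups are drawn unchanged on the two sides of the arrow. Two new bonds form between the molecules: C4-C8 joins the terminal carbon of the ylide to the alkene carbon with the formyl group, and C1-C2 joins the methylene end to the alkene carbon with the methoxy group. C8-C2 drops to a single bond. No atom is lost, and the product contains every atom of both molecules. The product `CO[C@@H:2]1[CH2:1][N:9]=[CH:4][C@H:8]1C=O` is a five-membered ring of C2, C1, N9, C4 and C8, with a carbon-nitrogen double bond between N9 and C4 and no formal charge on any atom. C1 is now a ring methylene, C4 bears one hydrogen, and C2 and C8 are stereocentres as drawn, each bearing one hydrogen and its original group. In this class two molecules meet at the saddle point; level, geometries and harmonic frequencies: B3LYP-D3(BJ)/def2-SVP, gas phase; both barriers count from the separated molecules. Vibrations keep half a quantum each even at absolute zero: the zero-point energy; its change on the way to the saddle point goes into the barrier. This reaction's barrier: 5.6 kcal/mol in electronic energy, 6.7 kcal/mol with zero-point energy; the correction is +1.1 kcal/mol. Four in five of 104 counted reactions of the class show a correction from +1.0 kcal/mol to +1.6 kcal/mol, median +1.4 kcal/mol. Adding 1.4 kcal/mol to the electronic barrier of each of these reactions gave the one with zero-point energy to within 0.4 kcal/mol in at least four cases in five: the margin to keep. This reaction's own sum, 7.0 kcal/mol, misses the computed 6.7 kcal/mol by 0.3 kcal/mol: inside the margin.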